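`COc1ccc([C:4]2=[CH:7][C@H:6](C)[N:3]=[N:9][CH2:8]2)cc1`

Notes to self on this one. C6 carries a methyl group and one hydrogen, is a stereocentre as drawn, and is bonded to N3. C8 is a methylene bonded to N9. C4, the ring neighbour of C8, carries an aryl ring with a methoxy group para to the point of attachment. C7, the ring neighbour of C6, carries one hydrogen. The step as drawn: `COc1ccc([C:4]2=[CH:7][C@H:6](C)[N:3]=[N:9][CH2:8]2)cc1>>COc1ccc([C:4](/[CH:7]=[CH:6]/C)=[CH2:8])cc1.[N:3]#[N:9]`. The step drawn here, read from left to right, is a retro-Diels-Alder loss of dinitrogen from a 3,6-dihydropyridazine to a diene.

The left side is one molecule, `COc1ccc([C:4]2=[CH:7][C@H:6](C)[N:3]=[N:9][CH2:8]2)cc1`, with a ring of six atoms: C4, C7, C6, N3, N9 and C8 in that order. Its two drawn double bonds are C4-C7 and N9-N3. The right side is two molecules, the open-chain diene `[CH2:8]=[C:4](/[CH:7]=[CH:6]/C)c1ccc(OC)cc1` and dinitrogen `[N:3]#[N:9]`. C6-N3 breaks. C8-N9 breaks. Those are the two ring bonds that are gone, and the ring is open on the right. No pair of atoms that was unbonded on the left is bonded on the right. What is new lies in bonds already present. C6-C7 rises to a double bond. C4-C8 rises to a double bond. C7-C4 drops to a single bond. N9-N3 is the triple bond of dinitrogen on the right. In the diene, C8 is a methylene end and C4 carries the aryl ring. C6 has lost its stereocentre: it is a double-bond carbon with the methyl group and one hydrogen, and the C6-C7 double bond is drawn trans, with the methyl group opposite C4.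

The comparison is of electronic energies in the gas phase; the geometries come from B3LYP-D3(BJ)/def2-SVP and stay the same at both levels; reaction energies are differences between the separate, relaxed molecules of the two sides. This step's reaction energy reads -36.1 kcal/mol at M06-2X/def2-TZVP and -35.1 kcal/mol at ωB97M-V/def2-TZVP: the reaction energy shifts by +1.0 kcal/mol. For this class (345 counted steps), the shift has a median of +1.1 kcal/mol, eight of ten from +0.6 kcal/mol to +1.8 kcal/mol; this step is among those counted and lies inside that span. On a further step of the class, add 1.1 kcal/mol to the value at M06-2X/def2-TZVP, and the result estimates its reaction energy at ωB97M-V/def2-TZVP, with a margin of 0.7 kcal/mol, that span's farthest reach from its median; what the margin covers is the shift's spread among the counted steps, not the error of either level. On this step: -36.1 kcal/mol plus 1.1 kcal/mol gives -35.0 kcal/mol; at ωB97M-V/def2-TZVP the calculation gives -35.1 kcal/mol, 0.1 kcal/mol away, inside the margin.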